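Take the reaction as drawn, and read off the groups that sit on or next to its reacting atoms: `C/[C:1]([CH-:5][N+:9]#[C:3]c1ccc(Br)cc1)=[N:8]\C1CC1>>C[c:1]1[cH:5][n:9][c:3](-c2ccc(Br)cc2)[n:8]1C1CC1`. As drawn, from left to right, this step is a ring closure of a C-imidoyl nitrile ylide to an imidazole. What sits on C3? A para-bromophenyl group, and C3 carries a triple bond to N9. N9 bears the formal plus charge and is joined to C5, a carbon with one hydrogen that bears the formal minus charge. What stands next to C5? C1, which carries a methyl group and has a double bond to N8. And what does N8 hold? A cyclopropyl group, beside its double bond to C1. The two formal charges cancel, and the reactant is a neutral molecule. You can now trace an open chain of five atoms: C3, N9, C5, C1, N8, with C3 and N8 at its two ends.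

Which bond forms? C3-N8, the new bond that joins those two ends. What happens to the bonds inside the chain? C3-N9, triple in the reactant, drops to a double bond. C1-N8 drops to a single bond. C5-C1 rises to a double bond. The product `C[c:1]1[cH:5][n:9][c:3](-c2ccc(Br)cc2)[n:8]1C1CC1` is a five-membered ring, new in the molecule, and both formal charges are gone from it. C3 now stands between N8 and N9 and bears the para-bromophenyl group, while N8 now has three bonds to carbon.

Both barriers count from the reactant at its lowest located minimum, at B3LYP-D3(BJ)/def2-SVP, with geometries and harmonic frequencies of that level, as an ideal gas at 298.15 K and 1 atm; in this class one molecule passes through the saddle point. To reach a free energy of activation the electronic barrier is corrected for zero-point energy, for thermal enthalpy and, through minus the temperature times its change, for entropy. +0.9 kcal/mol: that is the correction of this step, whose barrier is 1.8 kcal/mol in electronic energy and 2.7 kcal/mol in free energy. +1.6 kcal/mol is the entropy term by itself: translation and nearly all rotation of the single molecule carry through to the saddle point unchanged. 77 steps counted for the class: a median correction of +0.6 kcal/mol, four in five between +0.1 kcal/mol and +1.2 kcal/mol; this step's correction lies inside that range. Expect a further step's barrier in free energy to be its electronic barrier plus 0.6 kcal/mol, with a margin of 0.6 kcal/mol, as in at least four of five counted steps of the class. On this step the rule predicts 2.4 kcal/mol, the calculation finds 2.7 kcal/mol, 0.3 kcal/mol away, inside the margin.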